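Which groups sit at the reacting atoms of `COC(=O)[C:1](C#N)=[N+:8]=[N-:7].COC[CH:5]=[S:6]>>COC[C@@H:5]1[N:7]=[N:8][C@:1](C#N)(C(=O)OC)[S:6]1`? In the diazo compound `COC(=O)[C:1](C#N)=[N+:8]=[N-:7]`, C1 carries an ester group and a cyano group, and the diazo unit runs from C1 through N8, formally positive, to N7, formally negative. In the thiocarbonyl compound `COC[CH:5]=[S:6]`, C5 carries one hydrogen and a methoxymethyl group, and S6 is bound to C5 alone.

The step drawn here, read from left to right, is a 1,3-dipolar cycloaddition of a diazo compound to a thiocarbonyl group.

Which new bonds join the two molecules? Two bonds form: C1-S6 closes between the carbon of the diazo unit and the sulfur, and N7-C5 closes between the terminal nitrogen and the thiocarbonyl carbon.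

Which drawn double bonds give way? C1-N8 drops to a single bond, and S6-C5 drops to a single bond.

What is new in the product `COC[C@@H:5]1[N:7]=[N:8][C@:1](C#N)(C(=O)OC)[S:6]1`? A ring runs through C1, S6, C5, N7 and N8, and the formal charges on N8 and N7 are gone. C1 now bears the ester group, the cyano group, S6 and N8; C5 bears its hydrogen, the methoxymethyl group, S6 and N7.

Both barriers start from the separated molecules; B3LYP-D3(BJ)/def2-SVP, gas phase, is the level of geometries, harmonic frequencies and energies alike; in this class two molecules meet at the saddle point. The energy that vibrations keep at absolute zero, the zero-point energy, differs between starting point and saddle point: that difference is added to the electronic barrier. For this step the calculation gives 6.6 kcal/mol in electronic energy and 7.6 kcal/mol with zero-point energy: its correction is +1.0 kcal/mol. A median correction of +1.4 kcal/mol comes from 47 counted steps of the class; the range +1.0 kcal/mol to +1.9 kcal/mol covers four of five; the step told here lies at the lower end of that range. Expect a further step's barrier with zero-point energy to be its electronic barrier plus 1.4 kcal/mol, with a margin of 0.5 kcal/mol, as in at least four of five counted steps of the class. For this step the sum is 8.0 kcal/mol, the computed barrier 7.6 kcal/mol: a gap of 0.4 kcal/mol, inside the margin.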